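The forecaster saw the structures, the bonds that change, the level and the medium, and it saw no number of the calculation. The step as drawn is `c1(ccc(cc1)OC[C@@H]1N(CC[c:9]2[cH:6][c:7](ccc12)OC(C)C)C(=S)c1cc(ccc1)F)OCC.[CH3:3]>>CC(O[C:7]1=CC=C2[C:9]([C@@H:6]1[CH3:3])CCN(C(=S)c1cc(F)ccc1)[C@H]2COc1ccc(cc1)OCC)C`. As drawn, the step is an addition of a small carbon radical to a ring carbon of a six-membered aromatic ring. In the drawing, C3 is the carbon of the methyl radical, and C6 is a ring carbon with one hydrogen, flanked by C7, which bears the isopropoxy group, and by C9, which bears the chain of the second ring. C6-C3 forms, while C6-C9 and C7-C6 drop to single bonds in the drawn product, where C9 carries the unpaired electron.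

The forecaster reasoned that the methyl radical was reactive and nearly neutral in polarity. It expected a clearly exothermic step with an early transition state. The loss of the aromatic ring should still exact a cost in barrier. The forecaster thought that the alkoxy group on C7 and the alkyl substituent at C9 would each lower the barrier slightly. The weakly nucleophilic radical should gain little polar assistance from the ring. The two flanking substituents should add a small penalty. The forecaster judged that an approach from above the ring would keep that penalty slight. The forecaster concluded that these effects would leave the barrier close to that of the parent arene. It reasoned that an early transition state would leave the forming C6-C3 bond long.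

For the energies, barriers start from the isolated molecules, in gas-phase electronic energy. A neural network potential named OrbMol v2 supplied coordinates and energies. The calculation yields an 8.7 kcal/mol barrier. The blind guess of 7.5 kcal/mol for the barrier lies 1.2 kcal/mol under the calculated value. For the step as a whole there is a reaction energy of -16.0 kcal/mol, between the separated, relaxed molecules of the two sides. One starting conformer stands behind the barrier.

Now the geometry around the attacked carbon. The two ring bonds on either side of C6 show C6-C9 measuring 1.40 Å in the path's first minimum and C7-C6 at 1.39 Å at the path's start. The same pair shows C6-C9 of length 1.42 Å at the saddle point and C7-C6 at 1.41 Å in the transition structure. Then come C6-C9 at 1.51 Å at the product end and C7-C6 at 1.50 Å at the product end, with a C6-C3 distance of 1.55 Å at the product end of the path for the new bond. For the bond that forms, the calculation places C6-C3 at 2.18 Å at the transition state. The guess of 2.30 Å for C6-C3 is 0.12 Å longer than the calculated value. The potential mimics ωB97M-V/def2-TZVPD. To agree with DFT on steps of this kind, the energy of the separated reactants was raised by four tenths of a kcal/mol.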